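Which bonds are made and broken in `CC[N:7]=[N+:6]=[N-:9].C/[CH:3]=[CH:8]\[N+](=O)[O-]>>CC[N:7]1[N:6]=[N:9][C@@H:3](C)[C@H:8]1[N+](=O)[O-]`, and what stands at the reacting atoms?

As drawn, from left to right, this step is a 1,3-dipolar cycloaddition of an azide to an alkene.

N7-C8 and N9-C3 are the two bonds to be made, and the drawing shows no atom leaving its partner, so no bond is broken outright. N7-N6 drops to a single bond, and C8-C3 drops to a single bond. The azide `CC[N:7]=[N+:6]=[N-:9]` is a chain of three nitrogens: N7 carries the ethyl group, N6 stands in the middle with the formal plus charge, and N9 is the end atom with the formal minus charge. The alkene `C/[CH:3]=[CH:8]\[N+](=O)[O-]` has two doubly bonded carbons, each with one hydrogen; C3 carries the methyl group, C8 carries the nitro group, and the drawing places these two groups cis. The product `CC[N:7]1[N:6]=[N:9][C@@H:3](C)[C@H:8]1[N+](=O)[O-]` has a five-membered ring of N7, N6, N9, C3 and C8, in which N6 and N9 carry no formal charge and C3 and C8 are both drawn as stereocentres.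

Barriers are heights above the separated molecules; the geometries are those optimised in the gas phase, and a solvent model enters by single-point energies on them; all barriers rest on electronic energies from B3LYP-D3(BJ)/def2-SVP. This step has a barrier of 13.8 kcal/mol in a conductor-like polarizable continuum model of acetonitrile and one of 12.7 kcal/mol in the SMD (solvation model based on density) continuum model of acetonitrile, a shift of -1.1 kcal/mol with the change of model. Taking the 647 counted steps of the class together, this change of model moves the barrier by -1.4 kcal/mol in the median; -1.7 kcal/mol to -1.0 kcal/mol covers eight of ten steps; this step is one of the counted; it lies within that span. With a further step of the class in view, the class's rule gives that step's barrier in the SMD model of acetonitrile as the one in the conductor-like model of acetonitrile less 1.4 kcal/mol, in most cases within 0.4 kcal/mol, the span's greatest distance from the median; that margin is on the change of model alone. Taking this step as the case, 13.8 kcal/mol less 1.4 kcal/mol is 12.4 kcal/mol; in the SMD model of acetonitrile the calculation finds 12.7 kcal/mol, so that 0.3 kcal/mol lies between the two, inside the margin; had nothing been taken off, 1.1 kcal/mol would lie between the two.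

How often such an estimate holds was counted on some computed cases of the class; for further cases it may hold less often.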